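Read the bonds straight off the reaction as drawn, `c1ccc(-[c:1]2nc[cH:7][n:2][n:8]2)cc1.C[C:6]#[CH:3]>>C[c:6]1[cH:7]cn[c:1](-c2ccccc2)[cH:3]1.[N:2]#[N:8]`: C1-C3 and C7-C6 form, C1-N8 and N2-C7 break.

As drawn, from left to right, this step is a Diels-Alder reaction of a triazine or pyridazine with an alkyne in which dinitrogen leaves in the same kinetic step. From the saddle point the path followed at this level leads down to the aromatic ring and dinitrogen and passes the bicyclic adduct's geometry without stopping at a minimum.

What do you have on the left? `c1ccc(-[c:1]2nc[cH:7][n:2][n:8]2)cc1` is a triazine: a ring of six atoms, three of them nitrogen, with a phenyl group on C1. C1 stands between N8 and a nitrogen that carries no label. N8 is bonded to N2, N2 is bonded to C7, and C7 carries a hydrogen. Next to C7 stands an unlabelled carbon with its own hydrogen, and that carbon closes the ring to the unlabelled nitrogen. The other molecule, `[CH:3]#[C:6]C`, is propyne. C3 is its end carbon and carries one hydrogen, C6 carries the methyl group, and the two are joined by a triple bond.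

And on the right? `C[c:6]1[cH:7]cn[c:1](-c2ccccc2)[cH:3]1` is a pyridine, a ring of six atoms with one nitrogen, and `[N:2]#[N:8]` is dinitrogen. Which atoms make up the new ring? C3 and C6 come from propyne, while C1, C7 and the unlabelled carbon and nitrogen come from the triazine. In the pyridine, the phenyl group stands on C1 and the methyl group on C6, with C3 between them carrying its hydrogen. Where do N2 and N8 end up? They are the two atoms of the dinitrogen, bonded to each other alone by a triple bond.

One set of geometries, optimised at B3LYP-D3(BJ)/def2-SVP, serves both levels; electronic energies in the gas phase are used throughout; reaction energies are differences between the separate, relaxed molecules of the two sides. For this step the calculation gives a reaction energy of -95.2 kcal/mol at B3LYP-D3(BJ)/def2-SVP and of -95.3 kcal/mol at B3LYP-D3(BJ)/def2-TZVP; the shift is -0.1 kcal/mol. For this class (156 counted steps), the median shift is +1.0 kcal/mol, with eight of ten between 0.0 kcal/mol and +1.7 kcal/mol; this step, one of those counted, lies under that span. With a further step of this class in hand, the class's rule gives its reaction energy at B3LYP-D3(BJ)/def2-TZVP as the one at B3LYP-D3(BJ)/def2-SVP plus 1.0 kcal/mol, usually to within 1.0 kcal/mol (how far the span above reaches from its median); what the margin covers is the shift's spread among the counted steps, not the error of either level. On this step: -95.2 kcal/mol plus 1.0 kcal/mol gives -94.2 kcal/mol, where B3LYP-D3(BJ)/def2-TZVP gives -95.3 kcal/mol; 1.1 kcal/mol apart, outside the margin.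

How often such an estimate holds was counted on some computed cases of the class; for further cases it may hold less often.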